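Look with me at the atoms that react and at what sits on them, in the reaction as drawn: `CC(=O)/[CH:4]=[N+:7](\C)[CH2-:2].FC(F)(F)[CH:9]=[CH2:8]>>CC(=O)[C@@H:4]1[N:7](C)[CH2:2][C@@H:9](C(F)(F)F)[CH2:8]1`. What does C4 carry? It bears one hydrogen and an acetyl group, whose carbonyl carbon is the direct neighbour of C4. C4 is drawn with a double bond to N7, and N7 carries a methyl group and a formal positive charge. What about C2? It is a methylene end, drawn with a formal negative charge and joined to N7 by a single bond. So C4, N7 and C2 make a chain of three atoms with the nitrogen in the middle, and the acetyl group stands on one end of that chain.

Now the other molecule. C8 is a terminal methylene carbon, C9 bears one hydrogen and a trifluoromethyl group, and the two are joined by a double bond. The three fluorines sit on the carbon next to C9.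

The step drawn here, read from left to right, is a 1,3-dipolar cycloaddition of an azomethine ylide to an alkene.

Which bonds must form? Two of them, C4-C8 and C2-C9. Take C4-C8: it joins the acetyl-bearing end of the ylide to the methylene end of the alkene. Take C2-C9: it joins the methylene end of the ylide to the carbon with the trifluoromethyl group. C8-C9 drops to a single bond. Does any bond break? In the drawing none does: every atom of both molecules ends up in the one product.

What does that product look like? It is a ring of five atoms, four carbons and one nitrogen. Walk around it: from N7 to C2, on to C9, on to C8, on to C4, and back to N7. The acetyl group stays on C4, the trifluoromethyl group on C9 and the methyl group on N7. In the ring, C8 stands between the two substituted carbons C4 and C9, and C2 stands between N7 and C9. N7 is drawn neutral, with three single bonds, and C4 and C9 are drawn as stereocentres. Which shape does the saddle point take? The calculation has it exo, with the acetyl carbonyl group s-cis to the C4-N7 double bond.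

Counted from the complex of the two partners, the energies are electronic, at B3LYP-D3(BJ)/def2-SVP in the gas phase; how far a bond has come is measured by the share made of its change in Wiberg bond order from end to end of the path. The step has a barrier of 2.8 kcal/mol and a reaction energy of -44.1 kcal/mol. The saddle point in numbers: C4-C8 2.39 Å (bond order 0.27) and C2-C9 2.39 Å (bond order 0.27). At the saddle point the two forming bonds have come 25% of their way on the mean; its class, 258 steps computed alike, has a median of 27%, with eight of ten from 20% to 30%: this step lies inside that span. Cut in two at their median reaction energy, -43.0 kcal/mol, these steps stand so: the more downhill half has its saddle points at a median of 26%, the other half at 27%: within a point of each other: in this class the two halves do not part; this step is of the more downhill half. Its class beside two others computed alike, in the order of their median reaction energies; each gives that median and the median of how far the bonds have come at the saddle points: this step's own class, 258 steps: -43.0 kcal/mol, 27%; 657 steps of the kind a 1,3-dipolar cycloaddition of a diazo compound to an alkene: -23.3 kcal/mol, 34%; 409 steps of the kind a retro-hetero-Diels-Alder loss of carbon dioxide from a 3,6-dihydro-2-pyranone to a diene: -0.4 kcal/mol, 53%. A next step of this step's class has 7 points to allow for around the class's median: eight of ten or more of its steps keep within that. For steps of this kind the more reliable ωB97M-V/def2-TZVP puts the reaction energy about 9 kcal/mol lower than B3LYP-D3(BJ)/def2-SVP does, which would make it about -53 kcal/mol for this step. At ωB97M-V/def2-TZVP the median reaction energy for this step's class would be about -52 kcal/mol in place of -43.0 kcal/mol. At ωB97M-V/def2-TZVP the median reaction energy for the 1,3-dipolar cycloaddition of a diazo compound to an alkene would be about -31 kcal/mol in place of -23.3 kcal/mol.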